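The reacting atoms of `C[c:1]1nc[cH:4][n:2][n:9]1.C[C:7]#[C:6]Br>>C[c:1]1nc[cH:4][c:6](Br)[c:7]1C.[N:2]#[N:9]` carry these groups as drawn: in the ring, C1 bears a methyl group and stands next to N9 and the unlabelled ring nitrogen, while C4 bears a hydrogen and stands next to N2 and an unlabelled ring carbon; in the alkyne, C7 bears a methyl group and C6 a bromine atom. As drawn, from left to right, this step is a Diels-Alder reaction of a triazine or pyridazine with an alkyne in which dinitrogen leaves in the same kinetic step. From the saddle point the path followed at this level leads down to the aromatic ring and dinitrogen and passes the bicyclic adduct's geometry without stopping at a minimum. On the left side, `C[c:1]1nc[cH:4][n:2][n:9]1` is a six-membered ring of three carbons and three nitrogens, with N2 and N9 bonded to each other, and `C[C:7]#[C:6]Br` is an alkyne with a triple bond between C7 and C6. On the right side, `C[c:1]1nc[cH:4][c:6](Br)[c:7]1C` is a pyridine ring of five carbons and one nitrogen, and `[N:2]#[N:9]` is dinitrogen. C1-C7 and C4-C6 are new bonds on the product side, and they place C7 and C6 as neighbours in the six-membered ring. C1-N9 and N2-C4 are gone, and N2 and N9 are bonded to each other alone, by a triple bond. In the pyridine ring, the two methyl groups stand on the neighbouring atoms C1 and C7, and the bromine atom on C6 stands next to C4. Each reaction energy is taken between the separate, relaxed molecules of the two sides; the energies are electronic, in the gas phase; only the level of the energy changes: the geometries are those of B3LYP-D3(BJ)/def2-SVP. The reaction energy of this step is -100.2 kcal/mol at B3LYP-D3(BJ)/def2-SVP, -103.0 kcal/mol at ωB97M-V/def2-TZVP; that is a shift of -2.8 kcal/mol. Among the 156 steps counted for this class, shifts run from -3.2 kcal/mol to -1.1 kcal/mol in eight cases of ten, with a median of -2.1 kcal/mol; this step is among those counted and lies inside that span. As to a further step of the class, the reaction energy at ωB97M-V/def2-TZVP is estimated as the one at B3LYP-D3(BJ)/def2-SVP less 2.1 kcal/mol, usually to within 1.1 kcal/mol (how far the span above reaches from its median); the margin is on the shift between the two levels alone, not on how accurate either level is. On this step: -100.2 kcal/mol less 2.1 kcal/mol gives -102.3 kcal/mol; the calculation at ωB97M-V/def2-TZVP has -103.0 kcal/mol, a gap of 0.7 kcal/mol, inside the margin.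

How often such an estimate holds was counted on some computed cases of the class; for further cases it may hold less often.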